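`N#CC[N:1]=[N+:8]=[N-:7].COc1cccc([C:6]#[CH:5])c1`

The ring in which the bonds change holds five reacting atoms at the saddle point: N1, N8 and N7 of the azide chain and C5 and C6 of the alkyne, labelled in the reaction as drawn: `N#CC[N:1]=[N+:8]=[N-:7].COc1cccc([C:6]#[CH:5])c1>>COc1cccc(-[c:6]2[n:1](CC#N)[n:8][n:7][cH:5]2)c1`. As drawn, from left to right, this step is a 1,3-dipolar cycloaddition of an azide to an alkyne. In the azide, N1 carries the methylene group that bears the cyano group, N8 is the middle nitrogen with a formal positive charge, and N7 is the terminal nitrogen with a formal negative charge. In the alkyne, C5 is the terminal carbon with its hydrogen, and C6 carries the benzene ring with the methoxy group. Two bonds form, N1-C6 and N7-C5. The drawn product is a five-membered ring of three nitrogens and two carbons. In it N1 keeps the methylene group, C6 keeps the benzene ring and C5 keeps its hydrogen, so the two substituted ring atoms stand next to each other. N1-N8, N8-N7 and C6-C5 are ring bonds there.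

Two numbers are open for this step. How high does the saddle point stand above the separated molecules, and how much energy lies between the two sides? A third question concerns the level: how far do these numbers differ from one level to another?

The saddle point and the minima on both sides were optimised at B3LYP-D3(BJ)/def2-SVP, and every other level is a single point on those geometries. What follows is electronic energy at B3LYP-D3(BJ)/def2-SVP in the gas phase, with each barrier counted from the separated molecules, wherever nothing else is named. For this step the calculation finds a 9.7 kcal/mol barrier at B3LYP-D3(BJ)/def2-SVP in the gas phase, in electronic energy, above the separated molecules. The step as a whole comes out with a reaction energy of -75.6 kcal/mol at B3LYP-D3(BJ)/def2-SVP in the gas phase, in electronic energy, between the separate, relaxed molecules of the two sides.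

The next question is what a change of level does to these two numbers. The first single point uses B3LYP/6-31G(d). The saddle point there carries a 16.6 kcal/mol barrier at B3LYP/6-31G(d)//B3LYP-D3(BJ)/def2-SVP in the gas phase, in electronic energy, above the separated molecules. The two ends of the step are separated by a reaction energy of -68.9 kcal/mol at B3LYP/6-31G(d)//B3LYP-D3(BJ)/def2-SVP in the gas phase, in electronic energy, between the separate, relaxed molecules of the two sides. In electronic energy in the gas phase, the change from B3LYP-D3(BJ)/def2-SVP to B3LYP/6-31G(d)//B3LYP-D3(BJ)/def2-SVP raises the barrier, counted from the separated molecules, by 6.9 kcal/mol.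

Two levels remain, ωB97X-D/def2-TZVP and ωB97M-V/def2-TZVP, and their names share one basis set. How high is the barrier at each of them, and what reaction energy belongs to it? The first of the pair yields an 18.1 kcal/mol barrier at ωB97X-D/def2-TZVP//B3LYP-D3(BJ)/def2-SVP in the gas phase, in electronic energy, above the separated molecules. Beside it stands a reaction energy of -74.2 kcal/mol at ωB97X-D/def2-TZVP//B3LYP-D3(BJ)/def2-SVP in the gas phase, in electronic energy, between the separate, relaxed molecules of the two sides. In electronic energy in the gas phase, the change from B3LYP-D3(BJ)/def2-SVP to ωB97X-D/def2-TZVP//B3LYP-D3(BJ)/def2-SVP raises the barrier, counted from the separated molecules, by 8.4 kcal/mol. The second of the pair yields a 16.3 kcal/mol barrier at ωB97M-V/def2-TZVP//B3LYP-D3(BJ)/def2-SVP in the gas phase, in electronic energy, above the separated molecules. Beside it stands a reaction energy of -75.1 kcal/mol at ωB97M-V/def2-TZVP//B3LYP-D3(BJ)/def2-SVP in the gas phase, in electronic energy, between the separate, relaxed molecules of the two sides. In electronic energy in the gas phase, the change from B3LYP-D3(BJ)/def2-SVP to ωB97M-V/def2-TZVP//B3LYP-D3(BJ)/def2-SVP raises the barrier, counted from the separated molecules, by 6.6 kcal/mol.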